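One bond has to be made and three have to be broken in `CC(=O)OCc1cc[c:5](-[c:6]2[n:3][o:9][c:1](=O)[o:4]2)cn1>>CC(=O)OCc1cc[c:5]([N:3]=[C:6]=[O:4])cn1.O=[C:1]=[O:9]`: C5-N3 forms, while C5-C6, N3-O9 and C1-O4 break. The five-membered ring of the reactant holds C6, N3, O9, C1 and O4, and C6 is joined through C5 to the pyridine ring. The ester group stands unchanged in both drawings. In the drawn product C5 is bonded to N3 in place of C6. C6 keeps N3 and O4 as neighbours, and C6-O4 rises to a double bond. C1 keeps its carbonyl oxygen and leaves with O9 in carbon dioxide, where O9-C1 rises to a double bond. The step drawn here, read from left to right, is a loss of carbon dioxide from a dioxazolone to an isocyanate (the Lossen type).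

The saddle point and the minima on both sides were optimised at B3LYP-D3(BJ)/def2-SVP, and every other level named below is a single point on those structures. How high is the barrier at the geometry's own level, and what do the other levels give for this one saddle point? What is the reaction energy at each level? And how far does each barrier lie from the figure at the geometry's own level?

Energies are given in electronic energy at B3LYP-D3(BJ)/def2-SVP in the gas phase, unless something else is named, and a barrier is counted from the reactant at its lowest located minimum. For the step as drawn, the calculation arrives at a 42.1 kcal/mol barrier in electronic energy above the reactant at its lowest located minimum at B3LYP-D3(BJ)/def2-SVP in the gas phase. Staying with that family of basis sets, a single-point calculation on those geometries gives a 46.8 kcal/mol barrier in electronic energy above the reactant at its lowest located minimum at PBE0-D3(BJ)/def2-TZVP//B3LYP-D3(BJ)/def2-SVP in the gas phase. Two single points remain, and they share one basis set. The first of them comes to a 46.8 kcal/mol barrier in electronic energy above the reactant at its lowest located minimum at M06-2X/6-311+G(d,p)//B3LYP-D3(BJ)/def2-SVP in the gas phase. The second stands at a 42.8 kcal/mol barrier in electronic energy above the reactant at its lowest located minimum at ωB97X-D/6-311+G(d,p)//B3LYP-D3(BJ)/def2-SVP in the gas phase.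

Now the reaction energies, taken in the same sequence of levels. The step carries a -42.0 kcal/mol reaction energy in electronic energy between the separate, relaxed molecules of the two sides at B3LYP-D3(BJ)/def2-SVP in the gas phase. The first single point yields a -37.4 kcal/mol reaction energy in electronic energy between the separate, relaxed molecules of the two sides at PBE0-D3(BJ)/def2-TZVP//B3LYP-D3(BJ)/def2-SVP in the gas phase. Next comes a -42.2 kcal/mol reaction energy in electronic energy between the separate, relaxed molecules of the two sides at M06-2X/6-311+G(d,p)//B3LYP-D3(BJ)/def2-SVP in the gas phase. The sequence closes with a -45.1 kcal/mol reaction energy in electronic energy between the separate, relaxed molecules of the two sides at ωB97X-D/6-311+G(d,p)//B3LYP-D3(BJ)/def2-SVP in the gas phase.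

What separates each single-point barrier from the figure at the geometry's own level? The levels come once more in the sequence used above. Going from B3LYP-D3(BJ)/def2-SVP to PBE0-D3(BJ)/def2-TZVP//B3LYP-D3(BJ)/def2-SVP, in electronic energy in the gas phase, raises the barrier, counted from the reactant at its lowest located minimum, by 4.7 kcal/mol. For the next level, going from B3LYP-D3(BJ)/def2-SVP to M06-2X/6-311+G(d,p)//B3LYP-D3(BJ)/def2-SVP, in electronic energy in the gas phase, raises the barrier, counted from the reactant at its lowest located minimum, by 4.7 kcal/mol. Finally, going from B3LYP-D3(BJ)/def2-SVP to ωB97X-D/6-311+G(d,p)//B3LYP-D3(BJ)/def2-SVP, in electronic energy in the gas phase, moves the barrier, counted from the reactant at its lowest located minimum, by 0.7 kcal/mol, which counts as about the same.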